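Study notes for my later self. The benzyl member: `c1ccc(C[C@H:1]2[CH:6]=[CH:4][CH2:8]2)cc1>>c1ccc(C/[CH:1]=[CH:6]/[CH:4]=[CH2:8])cc1`. The 3-chlorophenyl member: `Clc1cccc([C@H:1]2[CH:6]=[CH:4][CH2:8]2)c1>>Clc1cccc(/[CH:1]=[CH:6]/[CH:4]=[CH2:8])c1`. The two reactions shown share their class: either one, taken from left to right as drawn, is an electrocyclic ring opening of a cyclobutene.

One change separates the two structures: the group on C1, benzyl in the benzyl member and 3-chlorophenyl in the 3-chlorophenyl member. On the left of each arrow stands a four-membered ring: C1 carries the group and a hydrogen, C6 and C4 are joined by the ring's double bond, and C8 is the ring's methylene carbon, bonded to C4 and C1. On the right stands an open chain running C1, C6, C4, C8, with C8 as a methylene end. For both members, C1-C8 breaks and the ring is gone. C1-C6 rises to a double bond, C4-C8 rises to a double bond, and C6-C4 drops to a single bond. The group sits directly on C1 on both sides, so on an atom whose bonds change: a ring carbon on the left, a double-bonded chain end on the right. In the benzyl member a methylene link is bonded to C1, and the phenyl ring stands one atom further off. In the 3-chlorophenyl member the benzene ring is bonded to C1 directly, and the chlorine stands further off, at that ring's meta position.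

The reaction energies compared are electronic ones, for the gas phase; for both members the reaction energy is taken between the reactant and the product, each at its lowest located minimum, right-hand side less left-hand side; two reaction energies within 1.0 kcal/mol of each other are too close to call; otherwise the more negative one is named as the lower; reactants and products keep the structures optimised at B3LYP-D3(BJ)/def2-SVP, at whichever level their energy is computed. At B3LYP-D3(BJ)/def2-SVP the reaction energy of the benzyl member is -12.9 kcal/mol and that of the 3-chlorophenyl member -16.7 kcal/mol: the 3-chlorophenyl member is lower in reaction energy by 3.8 kcal/mol. At ωB97M-V/def2-TZVP the benzyl member shows a reaction energy of -9.8 kcal/mol, the 3-chlorophenyl member one of -11.6 kcal/mol, so that the 3-chlorophenyl member lies 1.8 kcal/mol lower. On paper, the 3-chlorophenyl member's reaction forwards and the benzyl member's backwards add up to an exchange, whose energy is the 3-chlorophenyl member's reaction energy less the benzyl member's. On going from B3LYP-D3(BJ)/def2-SVP to ωB97M-V/def2-TZVP the reaction energy of the benzyl member shifts by +3.1 kcal/mol, the one of the 3-chlorophenyl member by +5.1 kcal/mol; with its sign, the difference is -3.8 kcal/mol before and -1.8 kcal/mol after the change, 2.0 kcal/mol apart. The count for this class covers 177 pairs built from 120 reactions: one reaction energy shifts by 3.1 kcal/mol and a pair's difference by 0.7 kcal/mol (median sizes); in eight pairs out of ten the difference changes by 1.6 kcal/mol at most; ranking is possible at B3LYP-D3(BJ)/def2-SVP for 114 pairs: at ωB97M-V/def2-TZVP the ranking comes out the same in 95, opposite in none, too close to call in 19; this pair is part of that count. For one more pair from the class, no correction is applied: the difference at B3LYP-D3(BJ)/def2-SVP is taken over at ωB97M-V/def2-TZVP, and eight times out of ten that misses by 1.6 kcal/mol or less; the lower member stays the lower in 95 of 114 pairs that can be ranked; for a single reaction energy the median shift is 3.1 kcal/mol, two times the difference's 0.7 kcal/mol or more; the counts compare one setting with the other and give no verdict on either level. This pair's own difference changes by 2.0 kcal/mol between the two settings, outside the rule's 1.6 kcal/mol; at B3LYP-D3(BJ)/def2-SVP as at ωB97M-V/def2-TZVP, the lower reaction energy belongs to the 3-chlorophenyl member.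

How often such an estimate holds was counted on some computed cases of the class; for further cases it may hold less often.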